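In the reaction `C[C@@H]1[C@@H](CO)[C@@H:1]2[N:6]=[N:8][C@@:3]1(C)[N:4]=[N:2]2>>C[C@@H]1[C@@H](CO)[CH:1]=[N:6][N:8]=[C:3]1C.[N:2]#[N:4]`, C3 carries a methyl group and C1 a hydrogen; the ring carbon next to C3 bears a second methyl group, and the ring carbon next to C1 bears a hydroxymethyl group. As drawn, from left to right, this step is a retro-Diels-Alder loss of dinitrogen from the bridged adduct of an azine and an alkene or allene. The reactant `C[C@@H]1[C@@H](CO)[C@H:1]2[N:2]=[N:4][C@:3]1(C)[N:8]=[N:6]2` is a bicyclic molecule with C1 and C3 as its bridgeheads. Three bridges of two atoms each join them: the pair of carbons just named, the nitrogen pair N6 and N8, and the nitrogen pair N2 and N4, each nitrogen pair joined by a double bond. Any two of the bridges make up a six-membered ring. The product side holds two molecules. One is `C[C@@H]1[C@@H](CO)[CH:1]=[N:6][N:8]=[C:3]1C`, a single six-membered ring in which C1, N6, N8 and C3 stand in a row; the other is dinitrogen, `[N:2]#[N:4]`, made up of N2 and N4. Two bonds break: C3-N4 and N2-C1. No new bond joins atoms that are apart in the reactant. Between atoms that remain joined, the drawing changes: C3-N8 rises to a double bond, C1-N6 rises to a double bond, and N6-N8 drops to a single bond. N4-N2, a double bond in the reactant, is a triple bond in the product. Each reaction energy is the difference between the separate, relaxed molecules of the two sides: what the product side has, less what the reactant side has; the class is one in which one molecule becomes two; everything here is at B3LYP-D3(BJ)/def2-SVP in the gas phase, the geometries and harmonic frequencies too. This step's reaction energy: -30.7 kcal/mol in electronic energy, -34.8 kcal/mol with zero-point energy; the correction is -4.1 kcal/mol. The correction is a change in zero-point energy, the energy that every vibration keeps even at absolute zero: where one molecule splits, some of its vibrations turn into translation and rotation of the two parts, which takes from the product side's zero-point energy. Over 8,144 computed steps of every class in which one molecule becomes two (up to 24 non-hydrogen atoms), -3.8 kcal/mol is the median correction, and from -5.0 kcal/mol to -2.4 kcal/mol lie four in five; for a step whose class is not counted, that gives: electronic reaction energy less 3.8 kcal/mol, margin 1.4 kcal/mol. Narrowed to this class (538 counted steps) the median correction is -4.1 kcal/mol and four in five fall between -4.4 kcal/mol and -3.8 kcal/mol; this step lies inside that range. To estimate the reaction energy with zero-point energy of a further step of this class, take 4.1 kcal/mol off its electronic reaction energy and allow 0.3 kcal/mol, as far as that range reaches from the median; the margins told here describe the correction's spread, not the reaction energy's accuracy. On this step, by the count of molecules alone, -30.7 kcal/mol less 3.8 kcal/mol gives -34.5 kcal/mol, 0.3 kcal/mol from the computed -34.8 kcal/mol: inside the count's margin of 1.4 kcal/mol. The class's rule on this step: -30.7 kcal/mol less 4.1 kcal/mol gives -34.8 kcal/mol, which is the computed value to the tenth; of the two the class's rule lands nearer.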